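`COCC[C@:2]1([Cl:6])[N:8]=[N:9]1>>COCC[C:2][Cl:6].[N:8]#[N:9]`

`FC(F)(F)OC[C@@:2]1([Cl:6])[N:8]=[N:9]1>>FC(F)(F)OC[C:2][Cl:6].[N:8]#[N:9]`

As drawn, from left to right, either reaction is a loss of dinitrogen from a diazirine to a carbene.

The same reacting core stands in both reactions. Each reactant is a diazirine, a three-membered ring of one carbon and two nitrogens. The ring carbon is C2 and the ring nitrogens are N8 and N9. Two bonds break, C2-N8 and C2-N9, and as drawn no new bond forms. N8 and N9 end up in one molecule, and the bond between them is drawn double in the ring and triple in the product. Chlorine Cl6 stays on C2 on both sides of the arrow. The fourth bond at C2 goes, in both reactions, to a methylene carbon that carries no label. The one change lies on this methylene carbon: in the methoxymethyl member it bears a methoxymethyl group, attached through that group's carbon, and in the trifluoromethoxy member it bears a trifluoromethoxy group, attached through oxygen. The changed group stands one atom removed from C2, and none of its atoms holds a bond that breaks. The products are dinitrogen and a carbene centred on C2, which bears Cl6 and the substituted methylene carbon.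

No structure is optimised anew for either level: the geometries are those of B3LYP-D3(BJ)/def2-SVP; for either member a barrier is the height above the reactant at its lowest located minimum; the kind of energy and the medium stay the same throughout: electronic energy, in the gas phase; gaps of 1.0 kcal/mol or less are left uncalled.

At B3LYP/def2-SVP, the methoxymethyl member has a barrier of 35.1 kcal/mol and the trifluoromethoxy member one of 32.3 kcal/mol; the trifluoromethoxy member's is the lower by 2.8 kcal/mol.

At B3LYP-D3(BJ)/def2-SVP the barrier is 34.1 kcal/mol for the methoxymethyl member and 31.8 kcal/mol for the trifluoromethoxy member: the two lie 2.3 kcal/mol apart, and the trifluoromethoxy member has the lower barrier.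

The methoxymethyl member's barrier moves by -1.0 kcal/mol from B3LYP/def2-SVP to B3LYP-D3(BJ)/def2-SVP, the trifluoromethoxy member's by -0.5 kcal/mol: the gap (the trifluoromethoxy member's barrier less the methoxymethyl member's) goes from -2.8 kcal/mol to -2.3 kcal/mol and so moves by 0.5 kcal/mol.

Taking the counted pairs of the class together, 102 pairs of 78 reactions, 0.5 kcal/mol is the median size of a barrier's move and 0.4 kcal/mol that of a gap's; eight of ten gaps move by 0.7 kcal/mol or less; where the gap is called at B3LYP/def2-SVP, in 61 pairs, the order holds at B3LYP-D3(BJ)/def2-SVP in 55, turns in none and is too close to call in 6; this pair is among those counted.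

If a further pair of this class is in question, the gap at B3LYP/def2-SVP carries over to B3LYP-D3(BJ)/def2-SVP as it is, within 0.7 kcal/mol in eight cases of ten; the barriers themselves move somewhat further: 0.5 kcal/mol in the median against 0.4 kcal/mol, less than twice as far; how true either level is lies outside these numbers.

This pair's gap moves by 0.5 kcal/mol, within the 0.7 kcal/mol that eight of ten keep; the trifluoromethoxy member has the lower barrier at B3LYP/def2-SVP and at B3LYP-D3(BJ)/def2-SVP alike: the order holds.

How often such an estimate holds was counted on some computed cases of the class; for further cases it may hold less often.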